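Which bonds change in each of two reactions drawn side by side, and what does the calculation give for each of them? Drawn out, `N[C:8](OC[NH:10][C:9](=O)O)=[CH2:3]>>N[C:8]1([C:9](=O)O)OC[NH:10][CH2:3]1` is the first reaction and `CC(C[CH:1](C)C)[C:5](N)=[O:6]>>CC1C[C:1](C)(C)[C:5]1(N)[OH:6]` is the second reaction. Each is one reaction step, with one molecule on the left of the arrow and one on the right, and each answer starts from the drawing.

The first reaction starts from an open-chain molecule with no ring in it. One end of that molecule is a carbon-carbon double bond, C8-C3, with C3 a terminal methylene group. C8 carries two further substituents: an amino group and an ether oxygen. The ether oxygen leads to a methylene group and on to N10, a nitrogen with one hydrogen. N10 in turn carries C9, the carbon of a carboxyl group with its doubly bonded oxygen and its hydroxyl group. The backbone therefore runs from C3 through C8, the ether oxygen, the methylene carbon and N10 to C9, and the carboxyl group stands on nitrogen.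

Two bonds form and one breaks: C9-C8 forms, N10-C3 forms, and N10-C9 breaks. The carboxyl group thereby leaves N10 and lands on C8, and N10 takes up C3 in its place. C8-C3 drops to a single bond, and a single bond is what the drawn product has between those two atoms. C8, C3, N10 and C9 are the reacting atoms, and at the transition state they form a ring of four atoms.

What stands at the end is a ring that was absent at the start. It has five atoms: C8, the ether oxygen, the methylene carbon, N10 and C3. C8 now bears four different groups: the amino group, the carboxyl group, the ring oxygen and C3. C3 has become a ring methylene group between C8 and N10, and N10 is a ring nitrogen that keeps its hydrogen. The carboxyl group itself comes through whole and now stands on carbon. The eight bonds to hydrogen of the reactant are all still there in the product, each on the atom that carried it at the start.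

The level is ωB97M-V/def2-TZVP on geometries from B3LYP-D3(BJ)/def2-SVP in the gas phase throughout; each barrier is counted from the minimum at the reactant end of the path. A frequency calculation at B3LYP-D3(BJ)/def2-SVP gives the zero-point and thermal terms; the temperature is 298.15 K. The first reaction's barrier in kcal/mol: electronic energy 86.4; with zero-point energy 84.9; enthalpy 83.9; free energy (harmonic, 1 atm) 87.3; free energy (low modes after Grimme, 1 M) 86.6.

The second reaction starts from an amide with a branched carbon chain, and this molecule too is free of rings. C5 is the amide carbon: it carries an amino group, the doubly bonded oxygen O6 and a methine carbon that bears a methyl group. That methine carbon is bonded to a methylene group, and the methylene group is bonded to C1, which carries two methyl groups and the hydrogen H1. C1 with its two methyl groups is an isopropyl end of the chain.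

Two bonds form and one breaks here as well: C1-C5 forms, O6-H1 forms, and C1-H1 breaks. H1 thereby leaves C1 and ends on O6, and C1 takes up C5. C5-O6 drops to a single bond, and O6 becomes the oxygen of a hydroxyl group. C1, H1, O6 and C5 are the reacting atoms, and at the transition state they form a ring of four atoms.

The product has a ring of its own, made of four carbons: C5, C1, the methylene carbon and the methine carbon. C5 now bears the amino group, the hydroxyl group and two ring carbons, so an amino group and a hydroxyl group share one carbon where the amide group stood. C1 bears its two methyl groups and two ring carbons. The methine carbon keeps its methyl group. The count of bonds to hydrogen stands at fifteen on both sides of the arrow, and one of them, the bond to H1, has moved from carbon to oxygen.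

The barrier of the second reaction, kind by kind, in kcal/mol: 88.8 (electronic energy), 84.7 (with zero-point energy), 84.3 (enthalpy), 85.6 (free energy, harmonic, 1 atm), 85.3 (free energy, low modes after Grimme, 1 M). From 1 atm to 1 M neither free-energy barrier moves: in each reaction one species becomes one saddle point. What is left of the last step once the standard state is set aside, about -0.8 in the first reaction and about -0.3 kcal/mol in the second, is the low modes' treatment after Grimme.

Read side by side, the two drawings share a plan. In both reactions an open-chain molecule becomes a ring, and the list of changes has one shape: two bonds form, one breaks, and a double bond drops to a single bond. In both, the reacting atoms form a ring of four atoms at the transition state. The atoms themselves are another matter. In the first reaction a carbon group moves, the carboxyl group, from nitrogen to carbon; in the second reaction a hydrogen moves, from carbon to oxygen. The bonds that form or break in the first reaction are one carbon-carbon bond and two carbon-nitrogen bonds; in the second reaction they are one carbon-carbon bond, one oxygen-hydrogen bond and one carbon-hydrogen bond. The double bond given up joins two carbons in the first reaction and a carbon and an oxygen in the second reaction. The new ring holds five atoms, among them an oxygen and a nitrogen, in the first reaction and four carbons in the second reaction. The groups differ too: the reactant of the first reaction bears a carboxyl group, an ether oxygen and two nitrogens, and the reactant of the second reaction is a branched carbon chain with one amide group. One line of the comparison concerns hydrogen and the number of molecules on each side of the arrow: in the second reaction a hydrogen is among the atoms whose bonds form or break, in the first reaction none is; both start from one molecule and end as one; the two are paired because their electronic barriers lie within 5.0 kcal/mol, their heavy atoms within three, they share no molecule and are not of one class.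

In electronic energy the second reaction's barrier is the higher by 2.4 kcal/mol; in free energy (low modes after Grimme, 1 M) the first reaction's is, by 1.3 kcal/mol: the order has turned round. Zero-point energy gives +2.6, the step to enthalpy -0.6, the step to free energy +2.1 and the last step -0.4 kcal/mol to the first reaction's barrier less the second's: in sum +3.7 kcal/mol, from -2.4 kcal/mol in electronic energy to +1.3 kcal/mol in free energy (low modes after Grimme, 1 M); a plus raises the first reaction's barrier against the second's. The largest of the four parts is that of zero-point energy; that step leads in 74 of every 100 pairs of this kind (a hydrogen at the changing bonds in one reaction alone; both from one molecule to one) drawn as this one is, computed alike, in which one step leads at all; the parts of zero-point energy and of the step to enthalpy have opposite signs. Zero-point energy shifts the second reaction's barrier by -4.1 and the first reaction's by -1.5 kcal/mol; 2.6 kcal/mol lies between the two steps, and the lower one is the second reaction's.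

The bond C1-H1, which breaks in the second reaction, sits at the branched end of the chain, on the carbon with the two methyl groups, and that carbon is joined through the methylene group to the methine carbon next to C5. The first reaction has eight modes above 2,500 cm-1 in the reactant and eight at the saddle point; the second has fifteen and fourteen; in both the first count equals the number of bonds to hydrogen atoms; C1-H1, the one bond to hydrogen that breaks in the second reaction, stands beside one such mode that is missing at its saddle point; the first reaction has no bond to hydrogen that breaks and keeps every such mode. Dividing each reaction into its bonds to hydrogen and everything else, the modes above 2,500 cm-1 move the first reaction's barrier by -0.8 and the second's by -5.3 kcal/mol: the second reaction's part is the lower by 4.5 kcal/mol; all other modes together move the first's by -0.7 and the second's by +1.2 kcal/mol. Back at the two drawings, one hydrogen changes atoms in the second reaction and each hydrogen of the first reaction stays where it is drawn: in this pair, as in 79 of 100 of its kind, the lower zero-point step is that of the reaction with a hydrogen among the atoms whose bonds form or break; here every pair of the kind is counted, whichever step leads, and only the two zero-point steps are compared. The modes above 2,500 cm-1 are the stretches of the bonds to hydrogen; in the second reaction the hydrogen whose bond breaks has no such stretch at the saddle point, and that stretch's zero-point energy comes off the barrier; all other modes together take back 1.9 kcal/mol of the 4.5 kcal/mol that the modes above 2,500 cm-1 put between the two zero-point steps.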